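`COc1ccc([C@H](C)[CH:6]=[O+:5][BH3-:3])cc1`

The bond you have to make is H3-C6 and the bond you have to break is B3-H3, and you can read both from the labels in this reaction: `COc1ccc([C@H](C)[CH:6]=[O+:5][BH3-:3])cc1>>COc1ccc([C@H](C)[CH2:6][O:5][BH2:3])cc1`. The step drawn here, read from left to right, is a hydride shift from boron to carbon in the Lewis adduct of a borane and a carbonyl compound. Where do you begin on the left side? At boron. B3 carries three hydrogens, H3 among them, and a formal negative charge, and its fourth bond goes to O5. What is O5 in this adduct? It is a formally positive oxygen, bound to B3 and joined by a double bond to C6. And C6? It carries one hydrogen of its own and has one carbon neighbour, a stereocentre bearing a methyl group, a hydrogen and a benzene ring with a methoxy group in the para position. Now read the right side. H3 has passed from B3 to C6, and C6 is a methylene carbon. C6-O5 drops to a single bond. What about boron? B3 has two hydrogens and O5 as its three neighbours. You will find no formal charge on B3 or O5 in this neutral product.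

By reaction energy is meant the difference between the reactant and the product, each at its lowest located minimum; the energies are electronic, in the gas phase; one set of geometries, optimised at B3LYP-D3(BJ)/def2-SVP, serves both levels. The reaction energy of this step is -40.1 kcal/mol at M06-2X/def2-TZVP, -37.5 kcal/mol at ωB97M-V/def2-TZVP; the shift is +2.6 kcal/mol. In this class, with 253 steps counted, the median shift is +2.2 kcal/mol and eight of ten fall between +1.8 kcal/mol and +2.6 kcal/mol; this step is among those counted and lies at the upper end of that span. With a further step of this class in hand, its reaction energy at M06-2X/def2-TZVP plus 2.2 kcal/mol stands for the one at ωB97M-V/def2-TZVP, give or take 0.4 kcal/mol, that span's farthest reach from its median; such a margin covers the move from one level to the other and says nothing of the error left at the second. Worked on this step, -40.1 kcal/mol plus 2.2 kcal/mol makes -37.9 kcal/mol; the value computed at ωB97M-V/def2-TZVP is -37.5 kcal/mol, a gap of 0.4 kcal/mol, inside the margin.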